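I keep seeing different numbers for the barrier of one and the same step: what does "the barrier" actually mean here?

Let us take a real step and begin with the groups around its reacting atoms: `COC(=O)C[C:9]#[N+:7][S-:4].C/[CH:5]=[CH:2]/C=O>>COC(=O)C[C:9]1=[N:7][S:4][C@@H:2](C=O)[C@@H:5]1C`. On the left, C9 carries a methylene group that leads on to a methyl ester group, and C9 is triply bonded to N7, which bears a formal positive charge and carries S4, which bears a formal negative charge. In the other molecule, C2 carries the aldehyde group, C5 carries a methyl group, and these two carbons share a double bond. As drawn, C9-C5 forms, S4-C2 forms, C9-N7 drops to a double bond, and C5-C2 drops to a single bond. The new ring runs through C9, N7, S4, C2 and C5.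

As drawn, from left to right, this step is a 1,3-dipolar cycloaddition of a nitrile sulfide to an alkene.

So there is one saddle point to reach. How high does it stand, in which kind of energy, and counted from where?

Barriers are counted from the separated molecules; unless something else is named they are given in electronic energy, in the gas phase, at ωB97M-V/def2-TZVP//B3LYP-D3(BJ)/def2-SVP. For this step the calculation finds a 6.0 kcal/mol barrier in electronic energy above the separated molecules at ωB97M-V/def2-TZVP//B3LYP-D3(BJ)/def2-SVP in the gas phase.

Now walk through the kinds of energy, one at a time. Zero-point energy comes next, and the saddle point then stands at a 7.7 kcal/mol barrier in electronic energy with zero-point energy above the separated molecules at ωB97M-V/def2-TZVP//B3LYP-D3(BJ)/def2-SVP in the gas phase. Going from electronic energy to electronic energy with zero-point energy at B3LYP-D3(BJ)/def2-SVP in the gas phase raises the barrier, counted from the separated molecules, by 1.6 kcal/mol.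

The enthalpy of activation is the enthalpy of the saddle point minus that of its starting point: electronic energy with zero-point energy and thermal corrections on top. Here that quantity appears as a 7.0 kcal/mol barrier in enthalpy above the separated molecules at ωB97M-V/def2-TZVP//B3LYP-D3(BJ)/def2-SVP in the gas phase. Going from electronic energy to enthalpy at B3LYP-D3(BJ)/def2-SVP in the gas phase moves the barrier, counted from the separated molecules, by 0.9 kcal/mol, which counts as about the same.

What about free energy? The calculation places the saddle point at a 21.9 kcal/mol barrier in free energy (harmonic, 1 atm) above the separated molecules at ωB97M-V/def2-TZVP//B3LYP-D3(BJ)/def2-SVP in the gas phase. Going from electronic energy to free energy (harmonic, 1 atm) at B3LYP-D3(BJ)/def2-SVP in the gas phase raises the barrier, counted from the separated molecules, by 15.9 kcal/mol. Treating the low modes after Grimme gives a 22.0 kcal/mol barrier in free energy (low modes after Grimme, 1 atm) above the separated molecules at ωB97M-V/def2-TZVP//B3LYP-D3(BJ)/def2-SVP in the gas phase.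

The standard state is the last thing on our list. With the harmonic treatment, the other standard state shows a 20.0 kcal/mol barrier in free energy (harmonic, 1 M) above the separated molecules at ωB97M-V/def2-TZVP//B3LYP-D3(BJ)/def2-SVP in the gas phase. With the low modes after Grimme, it shows a 20.1 kcal/mol barrier in free energy (low modes after Grimme, 1 M) above the separated molecules at ωB97M-V/def2-TZVP//B3LYP-D3(BJ)/def2-SVP in the gas phase.

Then comes your second choice, the starting point. Two partners can begin apart, or from the complex that they form. Counted from that complex, the saddle point stands at a 12.8 kcal/mol barrier in electronic energy above the complex of the two partners at ωB97M-V/def2-TZVP//B3LYP-D3(BJ)/def2-SVP in the gas phase. The free-energy count from the complex comes out as a 15.2 kcal/mol barrier in free energy (harmonic, 1 M) above the complex of the two partners at ωB97M-V/def2-TZVP//B3LYP-D3(BJ)/def2-SVP in the gas phase.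

How far apart do the two zeros lie? Counted from the complex of the two partners the barrier in electronic energy at B3LYP-D3(BJ)/def2-SVP in the gas phase is 10.1 kcal/mol higher than counted from the separated molecules. The depth of the complex is no sharp number here: in a double-zeta basis close partners borrow each other's basis functions, and that lowers both the complex and the transition state by a few kcal/mol against the separated molecules.

And where does the step lead, once the ring has closed?

The step has a reaction energy of -43.7 kcal/mol in electronic energy between the minima at the two ends of the path at ωB97M-V/def2-TZVP//B3LYP-D3(BJ)/def2-SVP in the gas phase.

The calculation also finds a reaction energy of -33.4 kcal/mol in electronic energy between the minima at the two ends of the path at B3LYP-D3(BJ)/def2-SVP in the gas phase.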